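`O=[C:4]1[C@H:3]2[C@@H](c3ccc(C(F)(F)F)cc3)C[C@H:1]([CH:5]=[CH:9]2)[O:8]1>>O=[C:4]=[O:8].FC(F)(F)c1ccc([C@H]2C[CH:1]=[CH:5][CH:9]=[CH:3]2)cc1`

`O=[C:4]1[C@@H:3]2[C@H](c3nccs3)C[C@@H:1]([CH:5]=[CH:9]2)[O:8]1>>O=[C:4]=[O:8].c1csc([C@@H]2C[CH:1]=[CH:5][CH:9]=[CH:3]2)n1`

Taken from left to right as drawn, each of the two reactions is a retro-Diels-Alder loss of carbon dioxide from the bicyclic adduct of a 2-pyrone and an alkene.

The single change between the two structures is one group: a 4-(trifluoromethyl)phenyl ring in the 4-(trifluoromethyl)phenyl member, a thiazol-2-yl ring in the thiazol-2-yl member. On the left-hand side of each reaction stands one bicyclic molecule. Its bridgehead carbons are C1 and C3, and three two-atom bridges join them: C5 and C9, which carry a double bond; O8 and C4, where C4 is a carbonyl carbon; and a saturated two-carbon bridge, one carbon of it a methylene. On the right-hand side stand two molecules. One is carbon dioxide, made up of C4, O8 and the carbonyl oxygen. The other is a six-membered carbon ring with two double bonds. Both reactions change the same bonds. C3-C4 and C1-O8 are gone from the right-hand side. C3-C9 rises to a double bond, C5-C1 rises to a double bond, and O8-C4 rises to a double bond, while C9-C5 drops to a single bond. The changed group stands on none of the atoms with changing bonds. On the left-hand side it sits on the saturated bridge, on the carbon bonded to C3, next to that bridgehead; the methylene carbon links this carbon to C1. On the right-hand side it sits on the saturated ring carbon bonded to C3, next to the C3-C9 double bond, and the methylene carbon links it to C1.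

For both members the reaction energy is taken between the separate, relaxed molecules of the two sides, right-hand side less left-hand side; which member has the lower, that is the more negative, reaction energy is said only for differences above 1.0 kcal/mol; gas phase and electronic energy are common to the four reaction energies; the same structures, those optimised at B3LYP-D3(BJ)/def2-SVP, are used at both levels.

For the reaction energy at B3LYP-D3(BJ)/def2-SVP the calculation returns -3.5 kcal/mol for the 4-(trifluoromethyl)phenyl member and -4.1 kcal/mol for the thiazol-2-yl member: too close to call, the difference being 0.6 kcal/mol.

Taken at ωB97M-V/def2-TZVP, the reaction energy is -2.0 kcal/mol in the 4-(trifluoromethyl)phenyl member's case and -3.1 kcal/mol in the thiazol-2-yl member's; the difference comes to 1.1 kcal/mol, and the lower value belongs to the thiazol-2-yl member.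

Subtracting the 4-(trifluoromethyl)phenyl member's reaction energy from the thiazol-2-yl member's gives the energy of a formal exchange: the thiazol-2-yl member's reaction forwards, the 4-(trifluoromethyl)phenyl member's backwards.

The shifts from B3LYP-D3(BJ)/def2-SVP to ωB97M-V/def2-TZVP are +1.5 kcal/mol (the 4-(trifluoromethyl)phenyl member) and +1.0 kcal/mol (the thiazol-2-yl member); the difference reads -0.6 kcal/mol at B3LYP-D3(BJ)/def2-SVP and -1.1 kcal/mol at ωB97M-V/def2-TZVP and so changes by 0.5 kcal/mol.

The count for this class covers 115 pairs built from 117 reactions: a pair's difference changes by a median of 0.4 kcal/mol, against 1.4 kcal/mol for a reaction energy alone, both as sizes; in eight pairs out of ten the change is 0.7 kcal/mol or less; a lower member can be named at B3LYP-D3(BJ)/def2-SVP in 53 pairs: at ωB97M-V/def2-TZVP the same member is lower in 46, the other in none, and the call is too close in 7; the pairs counted for the class include this pair.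

On a further pair from this class, the difference at B3LYP-D3(BJ)/def2-SVP serves as the estimate at ωB97M-V/def2-TZVP, to within 0.7 kcal/mol eight times out of ten; the ranking is kept in 46 of 53 ranked pairs; single reaction energies are shifted at least twice as much, 1.4 kcal/mol against 0.4 kcal/mol in the median; the accuracy of either level is not what these counts test.

This pair's own difference changes by 0.5 kcal/mol between the two settings, within the rule's 0.7 kcal/mol; no ranking can be given at B3LYP-D3(BJ)/def2-SVP; at ωB97M-V/def2-TZVP the thiazol-2-yl member is the lower.

How often such an estimate holds was counted on some computed cases of the class; for further cases it may hold less often.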